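The question: how does the step `c1csc([C:3]#[N+:4][O-:5])c1.Br[CH:9]=[CH2:8]>>Br[C@H:9]1[O:5][N:4]=[C:3](c2cccs2)[CH2:8]1` run, bond by bond, and how high is its barrier?

Partner A is `[O-:5][N+:4]#[C:3]c1cccs1`, which bears C3, N4 and O5, and partner B is `[CH2:8]=[CH:9]Br`, which bears C8 and C9. In partner A, C3 carries the thiophene ring and is joined to N4, which carries O5; as drawn, N4 bears a positive and O5 a negative formal charge. In partner B, C9 carries the bromine and C8 is a methylene end, with the two carbons joined by a double bond. The product keeps the thiophene ring on C3 and the bromine on C9.

As drawn, from left to right, this step is a 1,3-dipolar cycloaddition of a nitrile oxide to an alkene.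

Two new bonds have to form: C3-C8 and O5-C9. C3 thus meets the methylene end, and O5 meets the carbon that bears the bromine. C8-C9 drops to a single bond, and C3-N4 is drawn triple on the left and double on the right. The new ring holds five atoms: C3, N4, O5, C9 and C8. Three questions stand open. How far has each new bond come at the transition state? Which partner gives electrons? What does the step cost?

Start with the geometry. The optimised saddle point has lengths of 2.16 Å for C3-C8 and 2.38 Å for O5-C9 at the transition state. The finished ring has a C3-C8 distance of 1.51 Å at the product end of the path and an O5-C9 distance of 1.39 Å.

Charges are IAO charges and bond orders are Wiberg bond orders in the IAO basis, at B3LYP-D3(BJ)/def2-SVP. At the saddle point, the new bonds carry a bond order of 0.32 for C3-C8 at the transition state and a bond order of 0.21 for O5-C9. Measured against the whole path, C3-C8 has made 32% of its change in bond order, while O5-C9 has made 20% of its change in bond order. Along the path O5-C9 lags behind C3-C8. The bonds already present in the partners stand at a bond order of 2.02 for C3-N4 at the transition state, a bond order of 1.65 for C8-C9 and a bond order of 1.42 for O5-N4.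

Where does this point lie between the two ends? On average the two forming bonds stand at 26% of their change in bond order, and this is an early transition state. The path has a single stage.

Now the flow of electrons between the partners. At the saddle point, partner B has given up 0.03 e of charge at the transition state.

Next comes the cost, and with it the energy convention: energies are given in free energy (low modes after Grimme, 1 atm) at ωB97X-D/def2-TZVP//B3LYP-D3(BJ)/def2-SVP in the gas phase and a barrier is counted from the complex of the two partners, unless something else is named. For the climb to the saddle point, the calculation gives a 22.0 kcal/mol barrier at ωB97X-D/def2-TZVP//B3LYP-D3(BJ)/def2-SVP in the gas phase, in free energy (low modes after Grimme, 1 atm), above the complex of the two partners.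

What does it take to bend each partner into shape, and what does their contact return? The 18.6 kcal/mol of electronic energy to distort partner A, the 4.1 kcal/mol of electronic energy to distort partner B and the electronic interaction energy of -13.1 kcal/mol between them add up to the barrier of 9.6 kcal/mol in electronic energy above the separated molecules at B3LYP-D3(BJ)/def2-SVP in the gas phase.

Where does the step end? The ring closes with a -38.9 kcal/mol reaction energy at ωB97X-D/def2-TZVP//B3LYP-D3(BJ)/def2-SVP in the gas phase, in free energy (low modes after Grimme, 1 atm), between the minima at the two ends of the path.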